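Which atoms close the ring in which the bonds change? The step as drawn names them: `C=C[N:1]=[N+:8]=[N-:9].N#C[C:7](C#N)=[CH2:5]>>C=C[N:1]1[N:8]=[N:9][CH2:5][C:7]1(C#N)C#N`. At the saddle point the reacting atoms form a ring of five: N1, N8, N9, C5 and C7. The step drawn here, read from left to right, is a 1,3-dipolar cycloaddition of an azide to an alkene.

What can be read from the structures alone? N1 carries the vinyl group and is joined to N8, which stands between N1 and N9 in the azide chain. C5 is the methylene end of the alkene, and C7 bears both cyano groups. Two bonds form, N1-C7 and N9-C5. C7-C5 drops to a single bond. N1-N8 drops to a single bond. The product is a five-membered ring with the vinyl group on N1 and both cyano groups on C7.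

None of this gives an energy, and any energy has to be traced to its source. The saddle point and the minima on both sides were optimised at B3LYP-D3(BJ)/def2-SVP. The level is B3LYP-D3(BJ)/def2-SVP in the gas phase, the energies are given in electronic energy and a barrier is counted from the separated molecules, unless something else is named. Every other level here is a single point on those structures.

Two things remain to be asked. What does exchanging the basis set alone do to the barrier? What does exchanging functional and basis set alike do to it? For the level that exchanges the basis set alone, set against B3LYP-D3(BJ)/def2-SVP, B3LYP-D3(BJ)/6-31G(d)//B3LYP-D3(BJ)/def2-SVP lowers the barrier, counted from the separated molecules, by 1.4 kcal/mol; both barriers are in electronic energy in the gas phase. For the level that exchanges both, set against B3LYP-D3(BJ)/def2-SVP, ωB97M-V/def2-TZVP//B3LYP-D3(BJ)/def2-SVP raises the barrier, counted from the separated molecules, by 7.0 kcal/mol; both barriers are in electronic energy in the gas phase.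

A shift is only a difference, and a sceptic wants to see what stands on each side of it. How high is the barrier itself at each level? Keeping the structures of the saddle point and of the minima on both sides as B3LYP-D3(BJ)/def2-SVP gave them, the barrier in electronic energy above the separated molecules in the gas phase is 12.6 kcal/mol at B3LYP-D3(BJ)/def2-SVP, 11.2 kcal/mol at B3LYP-D3(BJ)/6-31G(d) and 19.6 kcal/mol at ωB97M-V/def2-TZVP.

The barrier still leaves the two ends of the step unsettled. What separates the product from the separated reactants at each level, taken in the same order? The optimising level has a -18.5 kcal/mol reaction energy at B3LYP-D3(BJ)/def2-SVP in the gas phase, in electronic energy, between the separate, relaxed molecules of the two sides. Next stands a -19.9 kcal/mol reaction energy at B3LYP-D3(BJ)/6-31G(d)//B3LYP-D3(BJ)/def2-SVP in the gas phase, in electronic energy, between the separate, relaxed molecules of the two sides. The third entry is a -22.4 kcal/mol reaction energy at ωB97M-V/def2-TZVP//B3LYP-D3(BJ)/def2-SVP in the gas phase, in electronic energy, between the separate, relaxed molecules of the two sides.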